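`COC(OC)[CH2:8][C:3](=O)[N:2]=[N+:6]=[N-:4]`

C8-N2 forms. C8-C3 breaks. N2-N6 breaks. C3-N2 rises to a double bond and N6-N4 rises to a triple bond. Reading the drawing of `COC([CH2:8][C:3](=O)[N:2]=[N+:6]=[N-:4])OC` as a bench chemist does, the methylene carbon C8 starts out on the carbonyl carbon C3 and ends up on N2. The outer two atoms of the three-nitrogen chain, N6 and N4, leave as `N#N`. The carbon with the two methoxy groups rides along on C8 and has no bond on the list of changes. What stays behind is `COC(CN=C=O)OC`. As drawn, from left to right, this step is a Curtius rearrangement.

Two questions matter to anyone who wants to make this compound. How high is the barrier on the way to these two products, and how much energy does the step give back? And how far do those two numbers differ from one level to another while the structures stay put?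

The saddle point and the minima on both sides were optimised at B3LYP-D3(BJ)/def2-SVP, and every other level here is a single point on those structures. Unless something else is named, an energy here is an electronic energy at B3LYP-D3(BJ)/def2-SVP in the gas phase, and a barrier is counted from the reactant at its lowest located minimum.

Start where the structures were found. For the passage over the saddle point, the calculation gives a barrier of 35.9 kcal/mol in electronic energy above the reactant at its lowest located minimum at B3LYP-D3(BJ)/def2-SVP in the gas phase. The energy balance of the step comes out as a -44.0 kcal/mol reaction energy in electronic energy between the separate, relaxed molecules of the two sides at B3LYP-D3(BJ)/def2-SVP in the gas phase.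

Next come two levels that share a basis set of their own. The first of the pair puts the saddle point at a barrier of 31.0 kcal/mol in electronic energy above the reactant at its lowest located minimum at B3LYP/6-31G(d)//B3LYP-D3(BJ)/def2-SVP in the gas phase. Its energy balance for the step is a -47.5 kcal/mol reaction energy in electronic energy between the separate, relaxed molecules of the two sides at B3LYP/6-31G(d)//B3LYP-D3(BJ)/def2-SVP in the gas phase. Put as a shift, going from B3LYP-D3(BJ)/def2-SVP to B3LYP/6-31G(d)//B3LYP-D3(BJ)/def2-SVP, in electronic energy in the gas phase, lowers the barrier, counted from the reactant at its lowest located minimum, by 5.0 kcal/mol.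

The second of the pair gives a barrier of 31.1 kcal/mol in electronic energy above the reactant at its lowest located minimum at B3LYP-D3(BJ)/6-31G(d)//B3LYP-D3(BJ)/def2-SVP in the gas phase. For the whole step it has a -45.1 kcal/mol reaction energy in electronic energy between the separate, relaxed molecules of the two sides at B3LYP-D3(BJ)/6-31G(d)//B3LYP-D3(BJ)/def2-SVP in the gas phase. As a shift, going from B3LYP-D3(BJ)/def2-SVP to B3LYP-D3(BJ)/6-31G(d)//B3LYP-D3(BJ)/def2-SVP, in electronic energy in the gas phase, lowers the barrier, counted from the reactant at its lowest located minimum, by 4.9 kcal/mol.

Now back to the basis set of the geometry, with another functional on it. Here the step has a barrier of 41.3 kcal/mol in electronic energy above the reactant at its lowest located minimum at PBE0-D3(BJ)/def2-SVP//B3LYP-D3(BJ)/def2-SVP in the gas phase. Its energy balance reads as a -39.7 kcal/mol reaction energy in electronic energy between the separate, relaxed molecules of the two sides at PBE0-D3(BJ)/def2-SVP//B3LYP-D3(BJ)/def2-SVP in the gas phase. In terms of the shift, going from B3LYP-D3(BJ)/def2-SVP to PBE0-D3(BJ)/def2-SVP//B3LYP-D3(BJ)/def2-SVP, in electronic energy in the gas phase, raises the barrier, counted from the reactant at its lowest located minimum, by 5.3 kcal/mol.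

The remaining level differs from the geometry's own in both functional and basis set. It gives the step a barrier of 31.9 kcal/mol in electronic energy above the reactant at its lowest located minimum at ωB97X-D/6-311+G(d,p)//B3LYP-D3(BJ)/def2-SVP in the gas phase. The balance of the two sides there is a -50.6 kcal/mol reaction energy in electronic energy between the separate, relaxed molecules of the two sides at ωB97X-D/6-311+G(d,p)//B3LYP-D3(BJ)/def2-SVP in the gas phase. Written as a shift once more, going from B3LYP-D3(BJ)/def2-SVP to ωB97X-D/6-311+G(d,p)//B3LYP-D3(BJ)/def2-SVP, in electronic energy in the gas phase, lowers the barrier, counted from the reactant at its lowest located minimum, by 4.0 kcal/mol.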